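`CC(C)[N:1]1[CH2:3][CH2:9][C:4]1=O`

Two bonds of the ring have to break, C9-C4 and C3-N1. In the reactant `CC(C)[N:1]1[CH2:3][CH2:9][C:4]1=O`, N1 carries the isopropyl group and is joined to C3 and to the carbonyl carbon C4, while C3 and C9 are the two methylene carbons of the ring. The ring is four-membered, with N1, C3, C9 and C4 as its atoms. In the same step, C9-C3 rises to a double bond and N1-C4 rises to a double bond. C3 and C9 leave as `C=C`, and N1 and C4 stay bonded in `CC(C)[N:1]=[C:4]=O`, where C4 keeps its oxygen and N1 its isopropyl group. As drawn, from left to right, this step is a [2+2] cycloreversion of a beta-lactam to an alkene and an isocyanate.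

The saddle point of this step and the minima on both sides were optimised at B3LYP-D3(BJ)/def2-SVP. Two further levels, PBE0-D3(BJ)/def2-SVP and PBE0-D3(BJ)/def2-TZVP, enter as single points on those structures. How high does the saddle point stand above the reactant at each of the three levels? How far apart are those numbers, and how far apart are the reaction energies? Throughout, energies are given in electronic energy at B3LYP-D3(BJ)/def2-SVP in the gas phase, unless something else is named, and a barrier is counted from the reactant at its lowest located minimum.

The shifts come before the barriers themselves. The first move away from the level of the geometry changes the functional and keeps the basis set. Set against B3LYP-D3(BJ)/def2-SVP, PBE0-D3(BJ)/def2-SVP//B3LYP-D3(BJ)/def2-SVP raises the barrier, counted from the reactant at its lowest located minimum, by 7.1 kcal/mol, both in electronic energy in the gas phase. The other single-point level keeps that new functional and changes the basis set as well. Set against B3LYP-D3(BJ)/def2-SVP, PBE0-D3(BJ)/def2-TZVP//B3LYP-D3(BJ)/def2-SVP raises the barrier, counted from the reactant at its lowest located minimum, by 2.4 kcal/mol, both in electronic energy in the gas phase. Now the barriers themselves, beginning at the level of the geometry. Keeping the structures of the saddle point and of the minima on both sides as B3LYP-D3(BJ)/def2-SVP gave them, the barrier in electronic energy above the reactant at its lowest located minimum in the gas phase is 58.4 kcal/mol at B3LYP-D3(BJ)/def2-SVP, 65.5 kcal/mol at PBE0-D3(BJ)/def2-SVP and 60.8 kcal/mol at PBE0-D3(BJ)/def2-TZVP.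

The two sides of the step remain. From the beta-lactam to the isocyanate and the alkene, the calculation has a reaction energy of 18.4 kcal/mol in electronic energy between the separate, relaxed molecules of the two sides at B3LYP-D3(BJ)/def2-SVP in the gas phase. The next level in the same order brings a reaction energy of 27.5 kcal/mol in electronic energy between the separate, relaxed molecules of the two sides at PBE0-D3(BJ)/def2-SVP//B3LYP-D3(BJ)/def2-SVP in the gas phase. The last level of the three brings a reaction energy of 22.2 kcal/mol in electronic energy between the separate, relaxed molecules of the two sides at PBE0-D3(BJ)/def2-TZVP//B3LYP-D3(BJ)/def2-SVP in the gas phase.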